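When people quote the barrier for this step, which number do they actually mean?

Take the bonds one by one, on the reaction as drawn: `CC(=O)[C:5]1=[CH:6][C:3](=O)[C@@H:1]1C>>CC(=O)/[C:5]([CH:6]=[C:3]=O)=[CH:1]\C`. C3-C1 breaks. C3-C6 rises to a double bond, C5-C1 rises to a double bond, and C6-C5 drops to a single bond. The reactant is a four-membered ring. C3 carries the oxygen, C1 carries a methyl group, and C5 carries an acetyl group. The step drawn here, read from left to right, is an electrocyclic ring opening of a cyclobutenone to a vinylketene.

So what do we want to know? How high is the saddle point between these two structures? In which kind of energy is that height given, and from which starting point? And where does the step end, compared with where it began?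

Any number needs a setting, so let us fix one. The setting, unless another is named: electronic energy, ωB97M-V/def2-TZVP//B3LYP-D3(BJ)/def2-SVP, the gas phase, with a barrier measured from the reactant at its lowest located minimum. Here the calculation gives a 28.4 kcal/mol barrier above the reactant at its lowest located minimum, in electronic energy at ωB97M-V/def2-TZVP//B3LYP-D3(BJ)/def2-SVP in the gas phase. That is our baseline, and now we can go through the kinds of energy one at a time.

With zero-point energy in the count, the step has a 26.6 kcal/mol barrier above the reactant at its lowest located minimum, in electronic energy with zero-point energy at ωB97M-V/def2-TZVP//B3LYP-D3(BJ)/def2-SVP in the gas phase. Enthalpy is the next kind, and here the step has a 26.6 kcal/mol barrier above the reactant at its lowest located minimum, in enthalpy at ωB97M-V/def2-TZVP//B3LYP-D3(BJ)/def2-SVP in the gas phase.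

The free energy of activation is the difference in free energy between the transition state and the reactant, the quantity that enters a rate expression. The harmonic treatment gives a 26.6 kcal/mol barrier above the reactant at its lowest located minimum, in free energy (harmonic, 1 atm) at ωB97M-V/def2-TZVP//B3LYP-D3(BJ)/def2-SVP in the gas phase. Seen as a shift, the barrier, counted from the reactant at its lowest located minimum, falls by 1.8 kcal/mol when free energy (harmonic, 1 atm) takes the place of electronic energy at B3LYP-D3(BJ)/def2-SVP in the gas phase. The treatment of the low modes is the next choice, and it gives a 26.5 kcal/mol barrier above the reactant at its lowest located minimum, in free energy (low modes after Grimme, 1 atm) at ωB97M-V/def2-TZVP//B3LYP-D3(BJ)/def2-SVP in the gas phase.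

The standard state comes next. Changing it in the harmonic treatment gives a 26.6 kcal/mol barrier above the reactant at its lowest located minimum, in free energy (harmonic, 1 M) at ωB97M-V/def2-TZVP//B3LYP-D3(BJ)/def2-SVP in the gas phase. With the low modes treated as above, the same change gives a 26.5 kcal/mol barrier above the reactant at its lowest located minimum, in free energy (low modes after Grimme, 1 M) at ωB97M-V/def2-TZVP//B3LYP-D3(BJ)/def2-SVP in the gas phase.

Now, from where do we count? So far every number started from the reactant at its lowest located minimum. The path has a minimum of its own at its reactant end, and that is a second starting point. Counted from there, the step has a 28.4 kcal/mol barrier above the minimum at the reactant end of the path, in electronic energy at ωB97M-V/def2-TZVP//B3LYP-D3(BJ)/def2-SVP in the gas phase.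

Finally, where does the step lead? The step shows a -2.2 kcal/mol reaction energy between the minima at the two ends of the path, in electronic energy at B3LYP-D3(BJ)/def2-SVP in the gas phase. The step has a 0.1 kcal/mol reaction energy between the minima at the two ends of the path, in electronic energy at ωB97M-V/def2-TZVP//B3LYP-D3(BJ)/def2-SVP in the gas phase.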